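Start with the nitrone `C/[N+:1]([O-:8])=[CH:7]/c1ccccc1Cl`. Its carbon C7 carries one hydrogen and an ortho-chlorophenyl ring and stands double-bonded to N1. That nitrogen bears a methyl group and the oxygen O8, which has the formal negative charge, while N1 has the formal positive one. The partner is the alkyne `N#CC[C:6]#[CH:5]`. Its triple bond joins C5, the terminal carbon with its hydrogen, to C6, which bears a cyanomethyl group. A saturated carbon stands between the cyano group and the triple bond.

Which atoms can meet which? The atoms C7 and O8 must each bond to one alkyne carbon, and there are two ways of doing so. On the substituted carbon at carbon path, `C/[N+:1]([O-:8])=[CH:7]/c1ccccc1Cl.N#CC[C:6]#[CH:5]>>C[N:1]1[O:8][CH:5]=[C:6](CC#N)[C@@H:7]1c1ccccc1Cl`, the new bonds are C7-C6 and O8-C5. On the substituted carbon at oxygen path, `C/[N+:1]([O-:8])=[CH:7]/c1ccccc1Cl.N#CC[C:6]#[CH:5]>>C[N:1]1[O:8][C:6](CC#N)=[CH:5][C@@H:7]1c1ccccc1Cl`, they are C7-C5 and O8-C6. Each way two bonds form, and the reacting atoms form a ring of five atoms at the transition state. In `C[N:1]1[O:8][CH:5]=[C:6](CC#N)[C@@H:7]1c1ccccc1Cl` the cyanomethyl group is bonded to the ring carbon beside C7, and in `C[N:1]1[O:8][C:6](CC#N)=[CH:5][C@@H:7]1c1ccccc1Cl` to the ring carbon beside O8. In both products C7-N1 drops to a single bond, and the alkyne triple bond becomes a double bond in the ring.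

What would one expect from the structures alone? The forecaster reasoned, mistakenly, that C7 would carry the large lobe of the filled orbital of the nitrone, a lobe that in fact lies on the oxygen. The forecaster assumed that the cyano group would act only inductively through the saturated carbon. It expected the alkyne to behave like a somewhat electron-poor terminal alkyne, with the large lobe of its empty orbital on C5. On the forecaster's premises, the best overlap should then pair C7 with C5, and that would leave O8 to bond at C6. The forecaster pictured the cyanomethyl group pressing against the aryl ring on the path that sets C7 next to C6. It judged that the other path would put that group beside the small oxygen. On that reasoning, both effects should point the same way. The forecaster expected that the substituted carbon at oxygen path would have the lower barrier. It guessed a size for the gap between the two barriers.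

Here the level is ωB97M-V/def2-TZVP//B3LYP-D3(BJ)/def2-SVP in the gas phase, energies are told in electronic energy and a barrier is measured from the separated molecules, save where something else is named. On the order of the two barriers, the blind forecast that the substituted carbon at oxygen path would have the lower barrier holds: the barrier in electronic energy above the separated molecules at ωB97M-V/def2-TZVP//B3LYP-D3(BJ)/def2-SVP in the gas phase on the substituted carbon at oxygen path, 10.9 kcal/mol, is lower than that on the substituted carbon at carbon path, 12.3 kcal/mol. The blind forecast of 2.5 kcal/mol for the gap by which the substituted carbon at oxygen path would lie below the other, both barriers taken in electronic energy above the separated molecules at ωB97M-V/def2-TZVP//B3LYP-D3(BJ)/def2-SVP in the gas phase, came out 1.1 kcal/mol too large, which counts as a hit.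

How far have the new bonds come when each path reaches its transition state? The charges are IAO charges and the bond orders are of Wiberg's kind, in the IAO basis, at B3LYP-D3(BJ)/def2-SVP. C7-C6 stands at 32% of its change in bond order at the transition state of the substituted carbon at carbon path, and O8-C5 stands at 34% of its change in bond order. At the transition state of the substituted carbon at carbon path, O8-C5 and C7-C6 are about equally far along. Turning to the substituted carbon at oxygen path, C7-C5 stands at 34% of its change in bond order at the transition state of the substituted carbon at oxygen path, and O8-C6 stands at 31% of its change in bond order. Along the reaction coordinate, the transition state is early in both paths.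

How do the two barriers stand side by side? The barrier in electronic energy above the separated molecules at ωB97M-V/def2-TZVP//B3LYP-D3(BJ)/def2-SVP in the gas phase of the substituted carbon at carbon path lies 1.4 kcal/mol above that of the substituted carbon at oxygen path. On this count, the substituted carbon at oxygen path is favoured over the substituted carbon at carbon path, of the paths computed.

And the two products, once the ring has closed? The reaction energy in electronic energy between the separate, relaxed molecules of the two sides at ωB97M-V/def2-TZVP//B3LYP-D3(BJ)/def2-SVP in the gas phase on the substituted carbon at carbon path, -50.3 kcal/mol, is higher than that on the substituted carbon at oxygen path, -52.1 kcal/mol.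

Where does the charge sit at the two transition states? The nitrone end comes up for inspection here. The charge on C7 at the transition state of the substituted carbon at oxygen path, -0.03 e, and that at the transition state of the substituted carbon at carbon path, -0.04 e, are about the same. The charge on O8 at the transition state of the substituted carbon at oxygen path, -0.43 e, is more negative than that at the transition state of the substituted carbon at carbon path, -0.40 e. The alkyne end is the next place to look. The alkyne carbons carry -0.25 e on C5 at the transition state of the substituted carbon at oxygen path and 0.03 e on C6. Across the fork stand -0.13 e on C5 at the transition state of the substituted carbon at carbon path and -0.10 e on C6.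

How do the two barriers stand with the method that supplied the geometries? The barrier in electronic energy above the separated molecules at B3LYP-D3(BJ)/def2-SVP in the gas phase on the substituted carbon at oxygen path, 7.1 kcal/mol, and that on the substituted carbon at carbon path, 7.5 kcal/mol, are about the same.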